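Bonds to make and break in `CCO[C:9](=[CH2:4])[CH2:7][S@@:1](C)=[O:2]>>CCO[C:9]([CH2:4][O:2][S:1]C)=[CH2:7]`: C4-O2 forms, C7-S1 breaks. The reactant is an allyl methyl sulfoxide with an ethoxy group on the middle carbon. That middle carbon is C9: it carries the ethoxy oxygen, a double bond to the terminal methylene C4, and a single bond to the methylene C7. C7 is attached to the sulfur S1, a stereocentre as drawn, which bears a methyl group and the oxide oxygen O2. The reacting atoms O2, S1, C7, C9 and C4 make up a ring of five atoms at the transition state. In the same step, C4-C9 drops to a single bond, C9-C7 rises to a double bond and S1-O2 drops to a single bond. The product is a sulfenate ester: O2 links the methylene C4 to S1, S1 now bears the methyl group and O2, and C7 is the terminal methylene of the new double bond. We have computed 32 reactions of this reaction's class ourselves and counted them into a card (a summary in numbers, counted over reactions of one class); as drawn, each of them is a [2,3]-sigmatropic rearrangement of an allylic sulfoxide or selenoxide (the Mislow-Evans type); they all start from allyl methyl sulfoxide, an allyl methyl sulfoxide with a group on the middle carbon, an (E) group on the far end carbon or two methyl groups on the far end carbon of the allyl part, or a sulfoxide with an unsubstituted allyl group and a carbon group other than methyl on sulfur; in all they have 6 to 11 non-hydrogen atoms. The level is ωB97M-V/def2-TZVP//B3LYP-D3(BJ)/def2-SVP in the gas phase, the energies are electronic, and a barrier counts from the minimum at the reactant end of the path. The card's barriers: median 25.6 kcal/mol; eight in ten from 23.8 kcal/mol to 28.6 kcal/mol. As an estimate for a member left out, the median of the others has a mean absolute error of 1.6 kcal/mol; for 75% of the members it lies within two kcal/mol. This reaction's own estimate, made without it, is 25.6 kcal/mol. 30.4 kcal/mol is the barrier from this reaction's own calculation. Held against the range that eight in ten of the card's barriers fill, this barrier lies over its upper end. The estimate missed by 4.8 kcal/mol, too low; that is larger than the card's mean error of 1.6 kcal/mol. At the saddle point, C4-O2: between 2.02 Å and 2.12 Å in eight of ten of the card's reactions, 2.07 Å by the card's estimate, 2.05 Å in the calculation; C7-S1: between 2.42 Å and 2.54 Å in eight of ten of the card's reactions, 2.48 Å by the card's estimate, 2.58 Å in the calculation.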